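What could be seen before any calculation, and what stayed hidden? The forecaster had the drawn structures, the list of bonds that change, and nothing numerical. The whole step reads `CC[CH:3]=[N+:7]=[N-:6].C/[CH:2]=[CH:5]/C=O>>CC[C@@H:3]1[N:7]=[N:6][C@H:5](C=O)[C@H:2]1C`. Partner A is `CC[CH:3]=[N+:7]=[N-:6]`, which bears C3, N6 and N7, and partner B is `C/[CH:2]=[CH:5]/C=O`, which bears C2 and C5. As drawn, two bonds are made: C3-C2 forms and N6-C5 forms, and a ring closes in the product `CC[C@@H:3]1[N:7]=[N:6][C@H:5](C=O)[C@H:2]1C`. In that product C5 bears the aldehyde group and C2 bears a methyl group, while C3 bears the ethyl group. Energies, distances and the distribution of electrons were all out of view.

From the structures alone, the forecaster reasoned that the carbon end of the three-atom unit would attack the alkene carbon remote from the aldehyde group. It reasoned that the aldehyde would bring the alkene's empty orbital down, so that this carbon-to-carbon interaction should be the strongest. The carbon-carbon contact was therefore expected to be the tighter of the two at the saddle point, and the nitrogen-carbon contact was expected to be the longer one. The forecaster thought that the ethyl and methyl groups would add some cost, but it judged that they should not hamper the approach greatly. It expected a low barrier for an addition in which nothing has to break. The forecaster argued that the forming bonds would still be long against their final values, so that the saddle point should come early.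

What has to be known first is the geometry at the saddle point, where the reacting atoms form a ring of five atoms and the aldehyde's carbonyl group is s-cis to the reacting C2-C5 double bond. How close has the carbon pair come? The optimised structure has C3-C2 at 2.12 Å at the transition state, against C3-C2 at 1.55 Å at the product end of the path. On this distance, the blind forecast of 2.22 Å for C3-C2 at the transition state was 0.10 Å too long, which counts as a hit. And the nitrogen end? There the same structure shows N6-C5 at 2.52 Å, to be set beside N6-C5 at 1.50 Å at the product end of the path. The blind forecast of 2.62 Å for N6-C5 at the transition state was 0.10 Å too long, which counts as a hit.

Distances alone leave open how much bonding is present, which needs a definition: the bond orders are of Wiberg's kind, in the IAO basis and the charges are IAO charges, at B3LYP-D3(BJ)/def2-SVP. By that measure, the bond order of C3-C2 at the transition state, 0.41, is larger than that of N6-C5, 0.19. Which way do the electrons go? In the calculation, partner A has given up 0.21 e of charge at the transition state, and among the orbitals the gap from the HOMO of partner A to the LUMO of partner B at B3LYP-D3(BJ)/def2-SVP, 3.9 eV, is smaller than the gap from the HOMO of partner B to the LUMO of partner A at B3LYP-D3(BJ)/def2-SVP, 5.7 eV. How is the change spread over the path? Along the path the bonds change in one stage, and along the path C3-C2 changes before N6-C5.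

How high is the saddle point? An energy means nothing until its convention is fixed: what follows is electronic energy with zero-point energy at ωB97M-V/def2-TZVP on geometries from B3LYP-D3(BJ)/def2-SVP in the gas phase wherever nothing else is named, with each barrier counted from the separated molecules. Computed in this way, the step has a barrier in electronic energy with zero-point energy above the separated molecules at ωB97M-V/def2-TZVP//B3LYP-D3(BJ)/def2-SVP in the gas phase that comes to 9.5 kcal/mol. Regarding that height, the blind forecast of 9.0 kcal/mol for the barrier in electronic energy with zero-point energy above the separated molecules at ωB97M-V/def2-TZVP//B3LYP-D3(BJ)/def2-SVP in the gas phase was 0.5 kcal/mol too low, which counts as a hit. The far side of the path is given by a -31.6 kcal/mol reaction energy in electronic energy with zero-point energy between the separate, relaxed molecules of the two sides at ωB97M-V/def2-TZVP//B3LYP-D3(BJ)/def2-SVP in the gas phase.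

One question remains: where along the way does the saddle point stand? Counted over both contacts, on average the two forming bonds stand at 30% of their change in bond order at the transition state. As to its position, the blind forecast that the transition state would be early holds: the transition state is early.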